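`O/[N:7]=[N:2]\[CH3:9].C[CH:3]=[CH2:8]`

Bonds made and broken: H9-C8 forms, N2-C3 forms, and C9-H9 breaks. That is the whole list of bonds made and broken as drawn, written out here for when I come back to this.

The reactants are `O/[N:7]=[N:2]\[CH3:9]` and `C[CH:3]=[CH2:8]`. In the first molecule, C9 is the methyl carbon on N2, H9 is one of its hydrogens, and N2 is double-bonded to N7, which carries the hydroxyl group. In propene, C3 is the inner alkene carbon, bearing the methyl group, and C8 is the terminal methylene end. The product is `[H]/[O+]=[N:7]/[N:2]([CH:3](C)[CH3:8])[CH2-:9]`. Reading it off: N2 is now attached to C3, H9 has moved from C9 to C8, so C3 with its two methyl groups is an isopropyl group on N2. C9 is left as a methylene end drawn with a negative formal charge, and the oxygen is drawn with a positive one. C3-C8 drops to a single bond, N7-N2 drops to a single bond, and the bond from N7 to the oxygen rises to a double bond.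

At the saddle point five of the six named atoms form a ring, and the changing bonds at N7 lie outside that ring.

All structures, the saddle point and the minima on both sides, were optimised at B3LYP-D3(BJ)/def2-SVP; any other level named below is a single point on those structures.

Questions for myself. How high is the barrier at the level of the geometry? What does each of the other levels give for it? How many kcal/mol lie between the values, and which way does each shift go?

Convention before any energy: unless something else is named, an energy here is an electronic energy at B3LYP-D3(BJ)/def2-SVP in the gas phase, and a barrier is counted from the separated molecules.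

Taking the levels by name, one after another, keeping the structures of the saddle point and of the minima on both sides as B3LYP-D3(BJ)/def2-SVP gave them, the barrier in electronic energy above the separated molecules in the gas phase is 44.8 kcal/mol at B3LYP-D3(BJ)/def2-SVP, 50.0 kcal/mol at B3LYP/def2-SVP, 55.3 kcal/mol at M06-2X/def2-TZVP and 56.1 kcal/mol at ωB97M-V/def2-TZVP.

Next, what the dispersion term alone does: at B3LYP-D3(BJ)/def2-SVP, in electronic energy, the D3(BJ) dispersion term lowers the barrier, counted from the separated molecules, by 5.1 kcal/mol.

Now the shifts against the geometry's own level, in the same order of levels. For the one: set against B3LYP-D3(BJ)/def2-SVP, M06-2X/def2-TZVP//B3LYP-D3(BJ)/def2-SVP raises the barrier, counted from the separated molecules, by 10.4 kcal/mol, both in electronic energy in the gas phase.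

For the other: set against B3LYP-D3(BJ)/def2-SVP, ωB97M-V/def2-TZVP//B3LYP-D3(BJ)/def2-SVP raises the barrier, counted from the separated molecules, by 11.3 kcal/mol, both in electronic energy in the gas phase.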